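`C[C:4](=[O:9])/[C:8](c1ccoc1)=[C:1](/C)[CH3:7]`

Question: how high is the barrier for moving H7 from C7 to O9 in this enone, and what does the transition state look like? The forecaster could see the drawn structures, the bonds that change, the level and the medium, but it could see nothing of what the calculation gave.

The reaction as drawn is `C[C:4](=[O:9])/[C:8](c1ccoc1)=[C:1](/C)[CH3:7]>>C/[C:4]([OH:9])=[C:8](\c1ccoc1)[C:1](C)=[CH2:7]`. C4 is a carbonyl carbon: it carries a methyl group and the oxygen O9, and it is joined to C8. C8 carries a furan ring and is double-bonded to C1. C1 carries two methyl groups, and one of them is C7. One hydrogen of that methyl group, H7, has to travel to O9, so H7-O9 forms and H7-C7 breaks. The drawn structures also show that C7-C1 rises to a double bond, C1-C8 drops to a single bond, C8-C4 rises to a double bond and C4-O9 drops to a single bond.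

As drawn, from left to right, this step is a [1,5] sigmatropic shift of hydrogen from a methyl group, cis to the carbonyl group, to the oxygen of an enone or enal, giving a dienol.

The forecaster reasoned that the dienol would lie above the ketone, since an enol of this kind should be less stable than its ketone. It reasoned that the furan ring would twist the alkene and weaken conjugation in the ketone. The forecaster expected the barrier to reflect an uphill step across an inflexible carbon framework, and it expected the weak conjugation of the reactant to lower the barrier a bit. The forecaster concluded that an uphill step should have a late transition state. It pictured the H7-C7 bond as stretched and the H7-O9 bond as already short, and it expected H7 to stand closer to O9 than to C7.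

The height of the climb comes next. The setting, unless another is named: electronic energy, ωB97M-V/def2-TZVP//B3LYP-D3(BJ)/def2-SVP, the gas phase, with a barrier measured from the minimum at the reactant end of the path. With the saddle point and the minima on both sides kept as optimised at B3LYP-D3(BJ)/def2-SVP, the barrier in electronic energy above the minimum at the reactant end of the path in the gas phase comes to 26.8 kcal/mol at B3LYP-D3(BJ)/def2-SVP, 29.8 kcal/mol at M06-2X/6-311+G(d,p), 30.1 kcal/mol at ωB97X-D/6-311+G(d,p), 28.9 kcal/mol at ωB97X-D/def2-SVP and 29.9 kcal/mol at ωB97M-V/def2-TZVP. The blind forecast of 38.0 kcal/mol for the barrier in electronic energy above the minimum at the reactant end of the path at ωB97M-V/def2-TZVP//B3LYP-D3(BJ)/def2-SVP in the gas phase was 8.1 kcal/mol too high. The step as a whole carries a 9.3 kcal/mol reaction energy at ωB97M-V/def2-TZVP//B3LYP-D3(BJ)/def2-SVP in the gas phase, in electronic energy, between the minima at the two ends of the path.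

Now the medium. Going from the gas phase to the SMD (solvation model based on density) continuum model of acetonitrile at B3LYP-D3(BJ)/def2-SVP, in electronic energy, moves the barrier, counted from the reactant at its lowest located minimum, by 0.7 kcal/mol: the two values count as about the same. Going from the gas phase to the SMD (solvation model based on density) continuum model of toluene at B3LYP-D3(BJ)/def2-SVP, in electronic energy, moves the barrier, counted from the reactant at its lowest located minimum, by 0.5 kcal/mol: the two values count as about the same.

The saddle point itself has a single imaginary frequency of 1751i cm-1. In that mode, H7-O9 makes up 54% of the stretching of the two forming and breaking bonds in the imaginary mode, and H7-C7 makes up 46% of the stretching of the two forming and breaking bonds in the imaginary mode.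

The geometry of the transfer can be read one bond at a time. The breaking bond starts from H7-C7 at 1.10 Å at the reactant end of the path and reaches H7-C7 at 1.38 Å at the transition state. The forecast of 1.42 Å for H7-C7 was 0.04 Å too long, which counts as a hit. The forming bond finishes as H7-O9 at 0.97 Å at the product end of the path, and on the way there the saddle point has H7-O9 at 1.24 Å at the transition state. The forecast of 1.24 Å for H7-O9 was exactly right, which counts as a hit.

The electronic side of the transfer remains. By bond order is meant the Wiberg bond order in the IAO basis, by charge the IAO charge, at B3LYP-D3(BJ)/def2-SVP. The migrating atom carries a charge of 0.16 e on H7 at the reactant end of the path and a charge of 0.27 e on H7 at the transition state. The carbon it leaves has a charge of -0.39 e on C7 at the reactant end of the path and a charge of -0.47 e on C7 at the transition state. The receiving oxygen has a charge of -0.43 e on O9 at the reactant end of the path and a charge of -0.43 e on O9 at the transition state.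

How far have the bonds come at the saddle point? The migrating hydrogen is bound through an H7-O9 bond order of 0.42 and an H7-C7 bond order of 0.43. On the side of the methyl carbon the frame shows a C7-C1 bond order of 1.36 and a C1-C8 bond order of 1.34. On the side of the oxygen it shows a C8-C4 bond order of 1.33 and a C4-O9 bond order of 1.42. For the two bonds to hydrogen, H7-O9 stands at 51% of its change in bond order, and H7-C7 stands at 55% of its change in bond order. The two forming and breaking bonds have made 53% of their change in bond order on average. H7-C7 and H7-O9 are about equally far along at the transition state. Along the path the bonds change in one stage.

Last comes the position of the saddle point on the path. The blind forecast that the transition state would be late does not hold: the transition state is central.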